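`FC(F)(F)c1cccc(/[CH:4]=[CH:9]/[CH2:2][N:8]=[N+:1]=[N-:5])c1`

Look at what sits on the reacting atoms before anything else. C4 is a carbon of the alkene and carries a benzene ring, which has a trifluoromethyl group on it. Its alkene partner C9 carries only hydrogen and leads on to C2, a methylene carbon that holds the azide through N8. The far nitrogen of that azide chain is N5. The reaction as drawn is `FC(F)(F)c1cccc(/[CH:4]=[CH:9]/[CH2:2][N:8]=[N+:1]=[N-:5])c1>>FC(F)(F)c1cccc([C@@H:4]([N:5]=[N+:1]=[N-:8])[CH:9]=[CH2:2])c1`. Reading across the arrow, N5-C4 forms and N8-C2 breaks, while C2-C9 rises to a double bond and C9-C4 drops to a single bond. The product has the azide on the benzylic carbon C4, next to a terminal vinyl group. The step drawn here, read from left to right, is a [3,3]-sigmatropic shift of an allylic azide (Winstein rearrangement).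

The saddle point and the minima on both sides were optimised at B3LYP-D3(BJ)/def2-SVP in the gas phase, and every other level here is a single point on those structures. As a synthetic chemist, I want to see the spread before I quote anything. How high is the barrier at each level, and what is the energy gap between the two sides? The level is B3LYP-D3(BJ)/def2-SVP in the gas phase and the energies are given in electronic energy, unless something else is named; a barrier is counted from the reactant at its lowest located minimum.

Take the shifts one at a time, beginning with a change of basis set alone: set against B3LYP-D3(BJ)/def2-SVP, B3LYP-D3(BJ)/6-31G(d)//B3LYP-D3(BJ)/def2-SVP lowers the barrier, counted from the reactant at its lowest located minimum, by 2.9 kcal/mol, both in electronic energy in the gas phase. Next comes another functional with another basis set: set against B3LYP-D3(BJ)/def2-SVP, PBE0-D3(BJ)/def2-TZVP//B3LYP-D3(BJ)/def2-SVP raises the barrier, counted from the reactant at its lowest located minimum, by 1.3 kcal/mol, both in electronic energy in the gas phase. Keeping that basis set and changing the functional once again, set against B3LYP-D3(BJ)/def2-SVP, ωB97M-V/def2-TZVP//B3LYP-D3(BJ)/def2-SVP raises the barrier, counted from the reactant at its lowest located minimum, by 2.5 kcal/mol, both in electronic energy in the gas phase. The last level keeps the basis set of the optimisation and changes the functional: set against B3LYP-D3(BJ)/def2-SVP, ωB97X-D/def2-SVP//B3LYP-D3(BJ)/def2-SVP raises the barrier, counted from the reactant at its lowest located minimum, by 6.7 kcal/mol, both in electronic energy in the gas phase.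

Now the barriers themselves, for the same allylic azide. The optimisation level itself gives a barrier of 25.6 kcal/mol in electronic energy above the reactant at its lowest located minimum at B3LYP-D3(BJ)/def2-SVP in the gas phase. The change of basis set gives a barrier of 22.7 kcal/mol in electronic energy above the reactant at its lowest located minimum at B3LYP-D3(BJ)/6-31G(d)//B3LYP-D3(BJ)/def2-SVP in the gas phase. Next in the series stands a barrier of 26.9 kcal/mol in electronic energy above the reactant at its lowest located minimum at PBE0-D3(BJ)/def2-TZVP//B3LYP-D3(BJ)/def2-SVP in the gas phase. After it comes a barrier of 28.1 kcal/mol in electronic energy above the reactant at its lowest located minimum at ωB97M-V/def2-TZVP//B3LYP-D3(BJ)/def2-SVP in the gas phase. The series closes with a barrier of 32.3 kcal/mol in electronic energy above the reactant at its lowest located minimum at ωB97X-D/def2-SVP//B3LYP-D3(BJ)/def2-SVP in the gas phase.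

That leaves the two ends of the step, the reactant `[N-]=[N+]=NC/C=C/c1cccc(C(F)(F)F)c1` and the product `C=C[C@H](N=[N+]=[N-])c1cccc(C(F)(F)F)c1`. The optimisation level gives a reaction energy of 4.2 kcal/mol in electronic energy between the separate, relaxed molecules of the two sides at B3LYP-D3(BJ)/def2-SVP in the gas phase. The change of basis set gives a reaction energy of 4.7 kcal/mol in electronic energy between the separate, relaxed molecules of the two sides at B3LYP-D3(BJ)/6-31G(d)//B3LYP-D3(BJ)/def2-SVP in the gas phase. Next stands a reaction energy of 4.3 kcal/mol in electronic energy between the separate, relaxed molecules of the two sides at PBE0-D3(BJ)/def2-TZVP//B3LYP-D3(BJ)/def2-SVP in the gas phase. After it comes a reaction energy of 2.3 kcal/mol in electronic energy between the separate, relaxed molecules of the two sides at ωB97M-V/def2-TZVP//B3LYP-D3(BJ)/def2-SVP in the gas phase. The series closes with a reaction energy of 3.1 kcal/mol in electronic energy between the separate, relaxed molecules of the two sides at ωB97X-D/def2-SVP//B3LYP-D3(BJ)/def2-SVP in the gas phase.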